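The groups at the reacting atoms can be read straight from the reaction as drawn, `COC/[CH:4]=[S+:1]/[O-:7].C[C:2]#[C:3]c1ccoc1>>COC[C@H:4]1[S:1][O:7][C:2](C)=[C:3]1c1ccoc1`. In the sulfine `COC/[CH:4]=[S+:1]/[O-:7]`, C4 carries one hydrogen and a methoxymethyl group. That group is joined to C4 through its methylene carbon, which places the ether oxygen one atom away from C4. C4 is doubly bonded to S1, and S1 is singly bonded to O7. The formal positive charge stands on S1 and the formal negative charge on O7. S1 has no substituent besides C4 and O7, and O7 has none besides S1. In the alkyne `C[C:2]#[C:3]c1ccoc1`, the triple bond joins C2 and C3, and the two ends differ. C2 carries a methyl group. C3 carries a furan ring, attached through a ring carbon that has no bond to the ring oxygen. The furan is a five-membered ring with one oxygen atom.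

The step drawn here, read from left to right, is a 1,3-dipolar cycloaddition of a sulfine (a thiocarbonyl oxide) to an alkyne.

Two bonds form in this step. C4-C3 is a new bond between the carbon end of the sulfine and the alkyne carbon that bears the furan ring. O7-C2 is a new bond between the oxygen end of the sulfine and the alkyne carbon that bears the methyl group. C4-S1 drops to a single bond. C3-C2, a triple bond in the alkyne, stands as a double bond in the product `COC[C@H:4]1[S:1][O:7][C:2](C)=[C:3]1c1ccoc1`. S1-O7 is drawn as a single bond on both sides of the arrow.

The product has a five-membered ring, which runs from C4 through S1, O7, C2 and C3 back to C4. Its one carbon-carbon double bond lies between C2 and C3, with the methyl group on C2 and the furan ring on C3. C4 still carries its hydrogen and the methoxymethyl group, and it is drawn with a defined configuration. S1 and O7 are drawn without formal charges. At the saddle point, the reacting atoms form a ring of five atoms.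

How far a bond has come means the share that it has made of its change in Wiberg bond order between the path's two ends; energies are electronic, at B3LYP-D3(BJ)/def2-SVP, in the gas phase, counted from the complex of the two partners. The step has a barrier of 20.9 kcal/mol and a reaction energy of -54.0 kcal/mol. The saddle point in numbers: C4-C3 2.28 Å (bond order 0.31) and O7-C2 2.09 Å (bond order 0.32). The 405 steps of its class, computed alike, have a median of 30% for how far the two forming bonds have come at the saddle point, and eight of ten lie between 28% and 31%; here it is 30% on the mean: this step lies at that median. These steps split at their median reaction energy, -57.5 kcal/mol: the more downhill half has its saddle points at a median of 29%, the other half at 30%: within a point of each other: in this class the two halves do not part; this step is of the less downhill half. Its class beside two others computed alike, in the order of their median reaction energies; each gives that median and the median of how far the bonds have come at the saddle points: this step's class, 405 steps: -57.5 kcal/mol, 30%; a transfer of two hydrogens from an amine borane to an imine, 36 steps: -19.1 kcal/mol, 38%; a [1,7]-sigmatropic hydrogen shift, 67 steps: -3.7 kcal/mol, 49%. A next step of this step's class has 2 points to allow for around the class's median: eight of ten or more of its steps keep within that. The def2-SVP basis is too small for the bonds of oxidised sulfur. With the geometries unchanged, a better level, ωB97M-V/def2-TZVP, gives this step a barrier of 27.7 kcal/mol and a reaction energy of -45.4 kcal/mol. At ωB97M-V/def2-TZVP the median reaction energy for this step's class would be about -50 kcal/mol in place of -57.5 kcal/mol.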